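Start with what sits on the reacting atoms. The first partner, `FC(F)[C:9]#[N+:4][S-:5]`, carries a difluoromethyl group on C9. C9 is triple-bonded to N4, and N4 holds S5 at the end of the chain, with a formal plus on N4 and a formal minus on S5. The second partner, `COC(=O)O[CH:1]=[C:3](C)C`, is an alkene with different ends: C1 carries one hydrogen and the oxygen of a methyl carbonate group, while C3 carries two methyl groups. The two ends of the first partner differ as well, with carbon at one end and sulfur at the other.

The drawn product is `COC(=O)O[C@H:1]1[S:5][N:4]=[C:9](C(F)F)[C:3]1(C)C`. It has a five-membered ring. Reading round that ring from C1, the atoms run S5, N4, C9, C3 and back to C1. C9 keeps the difluoromethyl group, C3 keeps both methyl groups, and C1 keeps its hydrogen and the carbonate oxygen. The carbonate group itself is drawn the same on both sides.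

Comparing the two sides, two bonds form, C9-C3 and S5-C1. C3-C1 drops to a single bond, and C9-N4 is drawn triple on the left and double on the right.

The step drawn here, read from left to right, is a 1,3-dipolar cycloaddition of a nitrile sulfide to an alkene.

Throughout, energies are given in electronic energy at B3LYP-D3(BJ)/def2-SVP in the gas phase, unless something else is named, and a barrier is counted from the complex of the two partners. The bond orders are of Wiberg's kind, in the IAO basis.

The atoms to watch are C9 and C3, and S5 and C1: at 2% of the stretch of the path in which the bonds change the electronic energy at B3LYP-D3(BJ)/def2-SVP in the gas phase is 6.3 kcal/mol above the complex of the two partners, with C9-C3 at 2.65 Å (bond order 0.06), S5-C1 at 3.05 Å (0.05).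

Where does the transition state lie? The transition state comes at 26% of the stretch of the path in which the bonds change. Judged by how far the bond changes have come, the transition state is early.

How high does it stand? The calculation finds a 10.3 kcal/mol barrier in electronic energy above the complex of the two partners at B3LYP-D3(BJ)/def2-SVP in the gas phase. The same saddle point carries a 13.9 kcal/mol barrier in electronic energy above the complex of the two partners at ωB97M-V/def2-TZVP//B3LYP-D3(BJ)/def2-SVP in the gas phase.

Along the path the bonds change in one stage.

Back to C9-C3 and S5-C1: at 97% of the stretch of the path in which the bonds change the electronic energy at B3LYP-D3(BJ)/def2-SVP in the gas phase is 32.1 kcal/mol below the complex of the two partners, with C9-C3 at 1.55 Å (bond order 0.95), S5-C1 at 2.11 Å (0.85). At 97% of that stretch the path is not yet at its end: the energy there lies 10.8 kcal/mol above the minimum at the product end of the path. The step as a whole gives a -42.9 kcal/mol reaction energy in electronic energy between the minima at the two ends of the path at B3LYP-D3(BJ)/def2-SVP in the gas phase. For steps of this kind the more reliable ωB97M-V/def2-TZVP puts the reaction energy about 10 kcal/mol lower than B3LYP-D3(BJ)/def2-SVP does, which would make it about -53 kcal/mol for this step.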